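How high is the barrier for closing this azide onto its pyridine ring, and what should I allow for on a next step of the same kind?

Start with the groups around the reacting atoms in the drawing: `COC(=O)c1ccc[c:1]([N:6]=[N+:3]=[N-:7])[n:5]1>>COC(=O)c1ccc[c:1]2[n:6][n:3][n:7][n:5]12`. As drawn, from left to right, this step is an azide-tetrazole ring closure.

The reactant, `COC(=O)c1ccc[c:1]([N:6]=[N+:3]=[N-:7])[n:5]1`, is a pyridine with two substituents, one on each side of the ring nitrogen N5. On C1 sits the azide group, attached through N6. The chain runs from N6 through N3 to N7, with N3 carrying the formal plus charge and N7, at the free end, the formal minus charge. On the other ring carbon bonded to N5 sits the methyl ester group, joined through its carbonyl carbon. N5 itself bears no substituent and no hydrogen, and C1 bears no hydrogen either, whereas each of the three remaining ring carbons carries one.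

Counting along the path from N5 through C1, N6 and N3 to N7 gives five atoms, so a bond between the two ends closes a five-membered ring. One bond forms, N5-N7, and none breaks. C1-N6, a single bond in the azide as drawn, gains double-bond character. N3-N6 and N3-N7 each drop from the double bond drawn in the azide to a bond of the new ring.

The product, `COC(=O)c1ccc[c:1]2[n:6][n:3][n:7][n:5]12`, has a new five-membered ring of four nitrogens and C1, fused to the six-membered ring along the edge joining C1 and N5. N5 now has three neighbours, N7 being the new one, and the formal charges of the azide are gone.

Gas phase, electronic energies, barriers from the reactant at its lowest located minimum; the geometries come from B3LYP-D3(BJ)/def2-SVP. 21.9 kcal/mol at B3LYP/def2-SVP, 20.9 kcal/mol at B3LYP-D3(BJ)/def2-SVP: this step's barrier moves by -1.0 kcal/mol between the two. The class's own record, 355 steps computed alike: a median move of -0.6 kcal/mol, eight of ten from -1.0 kcal/mol to -0.5 kcal/mol: this step lies at the lower edge of that span. In eight of ten or more of these steps the class's median, added to the barrier at B3LYP/def2-SVP, gave the barrier at B3LYP-D3(BJ)/def2-SVP to within 0.4 kcal/mol: on a next step of the class computed alike allow for that much. On this step itself 21.9 kcal/mol with the median added gives 21.3 kcal/mol, 0.4 kcal/mol from the 20.9 kcal/mol at B3LYP-D3(BJ)/def2-SVP: within that allowance.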